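`CN(C)C(=O)[c:6]1[cH:3]cc[c:7]([O:5][CH2:1][CH:8]=[CH2:9])[cH:4]1`

Start from what is drawn and believe nothing else yet. Ring carbon C7 carries O5, and O5 carries the methylene carbon C1 of an allyl chain that ends at C9. C4 bears a hydrogen and stands next to C7 on one side and C6 on the other, and C6 carries the dimethylamide group. The step as drawn is `CN(C)C(=O)[c:6]1[cH:3]cc[c:7]([O:5][CH2:1][CH:8]=[CH2:9])[cH:4]1>>CN(C)C(=O)[C:6]1=[CH:3]C=C[C:7](=[O:5])[C@@H:4]1[CH2:9][CH:8]=[CH2:1]`. C4-C9 forms, O5-C1 breaks, C7-O5 and C1-C8 rise to double bonds, and C8-C9 drops to a single bond. The step drawn here, read from left to right, is a Claisen-type [3,3]-sigmatropic rearrangement of an allyl vinyl or allyl aryl ether, sulfide or amine.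

What does one get from the structures alone? The forecaster reasoned that the benzene ring would be given up, and that this loss would be the main cost. It thought the boat array of six atoms would cost more than a chair. The forecaster expected the dimethylamide group at C6 to add a small further rise. It reasoned that the fragment left on O5 would be well stabilized. The forecaster concluded that cleavage of O5-C1 should run ahead of formation of C4-C9. The forecaster thought the cost of the step should pull the transition state toward the product. It reasoned that a stretched O5-C1 should keep that point near the middle, and it judged the transition state central. The forecaster expected no intermediate, and it concluded that the path would run in one stage.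

All of that needs testing. Before any energy, the terms: unless something else is named, barriers are counted from the minimum at the reactant end of the path and given in electronic energy, in the gas phase, at B3LYP-D3(BJ)/def2-SVP. The path computed for this step runs through the boat saddle point. For the bonds, the bond orders are of Wiberg's kind, in the IAO basis.

What do C4-C9 and O5-C1 measure at a point low on the path? 3% of the way along the stretch of the path in which the bonds change, the electronic energy at B3LYP-D3(BJ)/def2-SVP in the gas phase lies 13.8 kcal/mol above the minimum at the reactant end of the path; C4-C9 measures 2.69 Å (bond order 0.03), O5-C1 measures 1.53 Å (0.85).

Is it O5-C1 or C4-C9 that moves sooner, or do they move as one? The blind forecast that O5-C1 would change before C4-C9 along the path holds: along the path O5-C1 changes before C4-C9. O5-C1 is half changed at 37% of the stretch of the path in which the bonds change; C4-C9 is half changed at 67% of that stretch.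

Is this one event or several? The blind forecast that the path would run in one stage holds: along the path the bonds change in one stage.

Where does the transition state lie? The transition state lies at 57% of the stretch of the path in which the bonds change.

What do C4-C9 and O5-C1 measure there? 57% of the way along the stretch of the path in which the bonds change, the electronic energy at B3LYP-D3(BJ)/def2-SVP in the gas phase lies 34.7 kcal/mol above the minimum at the reactant end of the path; C4-C9 measures 2.26 Å (bond order 0.33), O5-C1 measures 2.22 Å (0.24).

How far have those two bonds travelled by then? The blind forecast that the transition state would be central holds: the two forming and breaking bonds have made 55% of their change in bond order at the transition state, on average: by that measure (under 40% early, over 60% late) it is central; where it lies on the way, in per cent of the stretch, is another measure.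

And how high is the climb, on two counts? The calculation returns a 42.2 kcal/mol barrier above the minimum at the reactant end of the path, in electronic energy at ωB97M-V/def2-TZVP//B3LYP-D3(BJ)/def2-SVP in the gas phase, beside a 34.7 kcal/mol barrier above the minimum at the reactant end of the path, in electronic energy at B3LYP-D3(BJ)/def2-SVP in the gas phase. The blind forecast of 38.0 kcal/mol for the barrier in electronic energy above the minimum at the reactant end of the path at B3LYP-D3(BJ)/def2-SVP in the gas phase was 3.3 kcal/mol too high.

From the point at 57% of the stretch of the path in which the bonds change, the energy has 23.4 kcal/mol yet to fall to the minimum at the product end of the path. Then comes an 11.3 kcal/mol reaction energy between the minima at the two ends of the path, in electronic energy at B3LYP-D3(BJ)/def2-SVP in the gas phase.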